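As drawn, `C[C:1]#[N+:2][CH2-:6].CCO[C:7](C)=[CH2:3]>>CCO[C@@:7]1(C)[CH2:6][N:2]=[C:1](C)[CH2:3]1` puts a methyl group on C1 of the first molecule, and an ethoxy group and a methyl group on C7 of the second. The step drawn here, read from left to right, is a 1,3-dipolar cycloaddition of a nitrile ylide to an alkene. The nitrile ylide `[CH2-:6][N+:2]#[C:1]C` has a triple bond between C1 and N2, a formal positive charge on N2, and a formal negative charge on its methylene end C6, which is joined to N2. The alkene `[CH2:3]=[C:7](C)OCC` has its double bond between C7 and C3; C3 is a methylene end with two hydrogens, and the ethoxy oxygen is attached directly to C7. Two bonds form between the molecules: C1-C3 joins the methyl-bearing carbon of the ylide to the methylene end of the alkene, and C6-C7 joins the methylene end of the ylide to the substituted alkene carbon. C3-C7 drops to a single bond. The product `CCO[C@@:7]1(C)[CH2:6][N:2]=[C:1](C)[CH2:3]1` contains a new five-membered ring with a double bond between C1 and N2, carries no formal charges, and has a stereocentre at C7, which now bears the ethoxy group, the methyl group and two ring carbons. Gas phase, electronic energies, barriers from the separated molecules; the geometries come from B3LYP-D3(BJ)/def2-SVP. This step's barrier reads 20.1 kcal/mol at B3LYP/def2-SVP and 11.4 kcal/mol at B3LYP-D3(BJ)/def2-SVP, a move by -8.7 kcal/mol. Over 250 steps of the class, computed alike, that change has a median of -7.2 kcal/mol; its middle eight tenths run from -8.7 kcal/mol to -6.1 kcal/mol: this step lies at the lower edge of that span. In eight of ten or more of these steps the class's median, added to the barrier at B3LYP/def2-SVP, gave the barrier at B3LYP-D3(BJ)/def2-SVP to within 1.5 kcal/mol: on a next step of the class computed alike allow for that much. This step's own barriers, 20.1 kcal/mol at B3LYP/def2-SVP and 11.4 kcal/mol at B3LYP-D3(BJ)/def2-SVP, differ by 8.7 kcal/mol; the median puts the sum at 12.9 kcal/mol, a distance of 1.5 kcal/mol: within the allowance. The 250 steps counted include this step.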